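How high is the barrier of `C[NH:2][CH2:7][CH:3]=O>>C[N:2]=[CH2:7].O=[CH2:3]`, and how far does that number differ from one level of theory to another?

Start with the ring of atoms in which the bonds change. At the saddle point the reacting atoms are N2, H2, C3 and C7, and they form a ring of four atoms. Now read the links from the drawing. In the reactant, N2 carries H2 and a methyl group and is bonded to C7, and C7 is bonded to C3, the carbon that carries the oxygen. Around the ring, C3-H2 forms, N2-H2 breaks, C7-C3 breaks, and C7-N2 rises to a double bond. One molecule thus becomes two, `[CH2:7]=[N:2]C` and `[CH2:3]=O`, and H2 ends on C3.

The drawing leaves two questions open. How high does the saddle point stand above the reactant? And how far does that height differ when the same structures are evaluated at other levels?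

To answer them, we need structures. The saddle point and the minima on both sides were optimised at B3LYP-D3(BJ)/def2-SVP, and every other level here is a single point on those geometries. A word on the convention: energies are given in electronic energy at B3LYP-D3(BJ)/def2-SVP in the gas phase, unless something else is named, and a barrier is counted from the minimum at the reactant end of the path. For this step the calculation finds a barrier of 79.1 kcal/mol in electronic energy above the minimum at the reactant end of the path at B3LYP-D3(BJ)/def2-SVP in the gas phase. The two ends of the path are separated by a reaction energy in electronic energy between the minima at the two ends of the path at B3LYP-D3(BJ)/def2-SVP in the gas phase that comes to 20.1 kcal/mol.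

Take next B3LYP/def2-SVP, which shares its basis set with the level of the geometries. On those structures it yields a barrier of 79.6 kcal/mol in electronic energy above the minimum at the reactant end of the path at B3LYP/def2-SVP//B3LYP-D3(BJ)/def2-SVP in the gas phase. For the ends of the path, the same single points yield a reaction energy in electronic energy between the minima at the two ends of the path at B3LYP/def2-SVP//B3LYP-D3(BJ)/def2-SVP in the gas phase that comes to 19.4 kcal/mol. In electronic energy in the gas phase, the change from B3LYP-D3(BJ)/def2-SVP to B3LYP/def2-SVP//B3LYP-D3(BJ)/def2-SVP moves the barrier, counted from the minimum at the reactant end of the path, by 0.5 kcal/mol, which counts as about the same.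

Now change the basis set as well. The two remaining levels share a basis set of their own. What does the first of them give for the same saddle point? Its single points yield a barrier of 84.6 kcal/mol in electronic energy above the minimum at the reactant end of the path at M06-2X/def2-TZVP//B3LYP-D3(BJ)/def2-SVP in the gas phase. Its figure for the ends of the path is a reaction energy in electronic energy between the minima at the two ends of the path at M06-2X/def2-TZVP//B3LYP-D3(BJ)/def2-SVP in the gas phase that comes to 21.4 kcal/mol. In electronic energy in the gas phase, the change from B3LYP-D3(BJ)/def2-SVP to M06-2X/def2-TZVP//B3LYP-D3(BJ)/def2-SVP raises the barrier, counted from the minimum at the reactant end of the path, by 5.5 kcal/mol.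

That leaves the last of the four levels. On the same structures it yields a barrier of 84.0 kcal/mol in electronic energy above the minimum at the reactant end of the path at ωB97M-V/def2-TZVP//B3LYP-D3(BJ)/def2-SVP in the gas phase. For the ends of the path there is a reaction energy in electronic energy between the minima at the two ends of the path at ωB97M-V/def2-TZVP//B3LYP-D3(BJ)/def2-SVP in the gas phase that comes to 21.4 kcal/mol. In electronic energy in the gas phase, the change from B3LYP-D3(BJ)/def2-SVP to ωB97M-V/def2-TZVP//B3LYP-D3(BJ)/def2-SVP raises the barrier, counted from the minimum at the reactant end of the path, by 5.0 kcal/mol.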